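`C[Si](C)(C)C[C:5]1=[CH:8][C@H:7](C)[O:4]1>>C[Si](C)(C)C[C:5](/[CH:8]=[CH:7]/C)=[O:4]`

`CC(=O)N(C)[C:5]1=[CH:8][C@@H:7](C)[O:4]1>>CC(=O)N(C)[C:5](/[CH:8]=[CH:7]/C)=[O:4]`

One class holds both reactions shown: taken from left to right as drawn, either one is a four-electron ring opening of a 2H-oxete.

The group on C5 is the one change: the (trimethylsilyl)methyl member has a methylene carbon there, carrying a silicon with three methyl groups, and the acetyl(methyl)amino member has a nitrogen there, carrying a methyl group and an acetyl group. On the left-hand side of each reaction stands a four-membered ring of three carbons and one oxygen, with one double bond in it. The ring runs O4, C5, C8, C7 and back to O4; C5 and C8 share the double bond, and C7 carries a methyl group. On the right-hand side the ring is gone and an open chain stands in its place: a ketone in the (trimethylsilyl)methyl member, an imide in the acetyl(methyl)amino member. The bonds change alike in both members. The O4-C7 bond breaks. O4-C5 rises to a double bond, and C8-C7 rises to a double bond. C5-C8 drops to a single bond. The changed group stands on C5 on both sides, so it sits on an atom whose bonds change. The silicon of the (trimethylsilyl)methyl member stands one carbon away from C5; the nitrogen of the acetyl(methyl)amino member is bonded to C5 itself.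

The four numbers rest on the structures optimised in the gas phase; which member has the lower, that is the more negative, reaction energy is said only for differences above 1.0 kcal/mol; either member's reaction energy is a difference between the reactant and the product, each at its lowest located minimum: right-hand side less left-hand side; the level B3LYP-D3(BJ)/def2-SVP and electronic energy are common to the four reaction energies.

In the gas phase the (trimethylsilyl)methyl member shows a reaction energy of -28.2 kcal/mol, the acetyl(methyl)amino member one of -33.2 kcal/mol; the difference comes to 5.0 kcal/mol, and the lower value belongs to the acetyl(methyl)amino member.

Taken in a conductor-like polarizable continuum model of acetonitrile, the reaction energy is -30.3 kcal/mol in the (trimethylsilyl)methyl member's case and -34.2 kcal/mol in the acetyl(methyl)amino member's, so that the acetyl(methyl)amino member lies 3.9 kcal/mol lower.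

The difference, the acetyl(methyl)amino member's reaction energy less the (trimethylsilyl)methyl member's, is itself a reaction energy: that of a formal exchange, the acetyl(methyl)amino member's reaction run forwards and the (trimethylsilyl)methyl member's run backwards.

From the gas phase to the conductor-like model of acetonitrile, -2.1 kcal/mol is the shift of the (trimethylsilyl)methyl member's reaction energy and -1.0 kcal/mol that of the acetyl(methyl)amino member's; the difference was -5.0 kcal/mol and becomes -3.9 kcal/mol: a change of 1.1 kcal/mol.

For 368 pairs from 264 reactions of the class, by size, reaction energies shift by 1.0 kcal/mol in the median and differences change by 0.6 kcal/mol; eight in ten differences change by no more than 1.1 kcal/mol; a lower member can be named in the gas phase in 303 pairs: in the conductor-like model of acetonitrile the same member is lower in 289, the other in none, and the call is too close in 14; this pair is part of that count.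

Looking ahead to the next pair of this class, take the difference as it stands in the gas phase and use that value in the conductor-like model of acetonitrile: eight pairs out of ten stay within 1.1 kcal/mol; in 289 of the 303 ranked pairs the lower member stays the same; one reaction energy alone shifts by 1.0 kcal/mol in the median, more than the 0.6 kcal/mol of a difference but short of double; what is measured is the change of medium, not the error of the continuum model.

Held against that rule, this pair's difference changes by 1.1 kcal/mol, within the rule's 1.1 kcal/mol; in the gas phase as in the conductor-like model of acetonitrile, the lower reaction energy belongs to the acetyl(methyl)amino member.

How often such an estimate holds was counted on some computed cases of the class; for further cases it may hold less often.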